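Student: How high is the barrier of this cycloaddition, and from where is it counted?

Tutor: Look at the drawn molecules before any energy. The dipole `[CH:5]#[N+:7][O-:6]` is a chain of three atoms, C5, N7 and O6, with a formal positive charge on N7 and a formal negative charge on O6. Its partner `C=CC(=O)[CH:8]=[CH2:2]` carries two vinyl groups on one carbonyl carbon. C8 is bonded to that carbonyl carbon, and C2 is the methylene end of the same vinyl group. In the product `C=CC(=O)[C@@H:8]1[CH:5]=[N:7][O:6][CH2:2]1` C5-C8 forms and O6-C2 forms, so a ring closes. The second vinyl group and the carbonyl group stay as drawn.

The forecaster reasoned that the ketone next to the reacting double bond should make the alkene a good partner for the dipole. It reasoned that the carbonyl group beside C8 would add to the climb, and that uneven bond formation would give part of that back. For the reaction energy the forecaster argued that trading pi bonds for new sigma bonds should release energy, and that lost conjugation with the carbonyl group would take some of it away.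

Now an energy is needed, and with it a convention: what follows is electronic energy at ωB97M-V/def2-TZVP on geometries from B3LYP-D3(BJ)/def2-SVP in the gas phase wherever nothing else is named, with each barrier counted from the separated molecules. For this saddle point the calculation gives a barrier in electronic energy above the separated molecules at ωB97M-V/def2-TZVP//B3LYP-D3(BJ)/def2-SVP in the gas phase that comes to 12.4 kcal/mol. The blind forecast of 12.5 kcal/mol for the barrier in electronic energy above the separated molecules at ωB97M-V/def2-TZVP//B3LYP-D3(BJ)/def2-SVP in the gas phase came out 0.1 kcal/mol too high, which counts as a hit. On the energy of the whole step, the blind forecast of -43.0 kcal/mol for the reaction energy in electronic energy between the separate, relaxed molecules of the two sides at ωB97M-V/def2-TZVP//B3LYP-D3(BJ)/def2-SVP in the gas phase came out 3.8 kcal/mol too high.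

Next comes the question of the starting point of the count. Taking the complex of the two partners as the starting point, one finds a barrier in electronic energy above the complex of the two partners at ωB97M-V/def2-TZVP//B3LYP-D3(BJ)/def2-SVP in the gas phase that comes to 18.8 kcal/mol. At the level of the geometries themselves, counted from the complex of the two partners the barrier in electronic energy at B3LYP-D3(BJ)/def2-SVP in the gas phase is 8.4 kcal/mol higher than counted from the separated molecules. One caution: in a basis of this size each partner borrows the other's basis functions once the two are close, which lowers the complex and the transition state by a few kcal/mol against the separated molecules (basis-set superposition).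

What remains is the level of theory on fixed geometries: with the saddle point and the minima on both sides kept as optimised at B3LYP-D3(BJ)/def2-SVP, the barrier in electronic energy above the separated molecules in the gas phase comes to 8.6 kcal/mol at B3LYP-D3(BJ)/def2-SVP, 12.1 kcal/mol at B3LYP/6-31G(d), 10.5 kcal/mol at B3LYP-D3(BJ)/def2-TZVP and 12.4 kcal/mol at ωB97M-V/def2-TZVP. As shifts against the geometry's own level, going from B3LYP-D3(BJ)/def2-SVP to B3LYP/6-31G(d)//B3LYP-D3(BJ)/def2-SVP, in electronic energy in the gas phase, raises the barrier, counted from the separated molecules, by 3.5 kcal/mol. Likewise, going from B3LYP-D3(BJ)/def2-SVP to B3LYP-D3(BJ)/def2-TZVP//B3LYP-D3(BJ)/def2-SVP, in electronic energy in the gas phase, raises the barrier, counted from the separated molecules, by 1.9 kcal/mol.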